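`COC(OC)/[CH:4]=[S+:2]/[O-:7].C[C:3]#[C:1]Br`

Bonds to make and change, by label: C4-C3 and O7-C1 form, C4-S2 drops to a single bond, and C3-C1 goes from a triple to a double bond. S2-O7 is drawn as a single bond on both sides, so it gets no word of change from me. Nothing breaks outright as drawn: each pair of atoms bonded at the start stays bonded at the end.

Whole reaction, labelled: `COC(OC)/[CH:4]=[S+:2]/[O-:7].C[C:3]#[C:1]Br>>COC(OC)[C@H:4]1[S:2][O:7][C:1](Br)=[C:3]1C`.

The sulfine is `COC(OC)/[CH:4]=[S+:2]/[O-:7]`. Its three reacting atoms run C4, S2, O7. C4 is double-bonded to S2, S2 carries the formal plus charge, and O7, singly bonded to S2, carries the formal minus charge. C4 bears one hydrogen and a dimethoxymethyl group, which is a carbon with two methoxy groups and a hydrogen of its own. As drawn, that group stands trans to O7 across the double bond between C4 and S2.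

The partner is bromopropyne, `C[C:3]#[C:1]Br`. C3 and C1 are its two alkyne carbons: C3 carries a methyl group and C1 carries a bromine. Neither of them carries a hydrogen.

The product is `COC(OC)[C@H:4]1[S:2][O:7][C:1](Br)=[C:3]1C`, a five-membered ring that runs C4, S2, O7, C1, C3 and back to C4. It holds one sulfur, one oxygen and three carbons, with the one double bond between C1 and C3. S2 and O7 are both neutral in the ring. The bromine stays on C1, the ring carbon bonded to O7. The methyl group stays on C3, the ring carbon bonded to C4. C4 keeps its hydrogen and its dimethoxymethyl group and is drawn as a stereocentre, with S2 and C3 as its ring neighbours.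

A card of this reaction's class is counted over 39 reactions that we have computed ourselves, each with a path that joins its two ends; each is, as drawn, a 1,3-dipolar cycloaddition of a sulfine (a thiocarbonyl oxide) to an alkyne; all of them pair a thiocarbonyl S-oxide with an internal alkyne, and vary in the group trans to the oxygen on the thiocarbonyl S-oxide's hydrogen-bearing carbon and in the group on the triple bond across from the methyl group. At ωB97M-V/def2-TZVP//B3LYP-D3(BJ)/def2-SVP in the gas phase, all energies are electronic; a barrier counts from the separated molecules. The card's barriers have a median of 21.2 kcal/mol; eight of ten lie between 17.9 kcal/mol and 24.1 kcal/mol. The card's test on itself: each member is left out in turn and given the median of the others; the mean absolute error is 2.0 kcal/mol, and 49% of the estimates lie within two kcal/mol. The card's estimate for this reaction, made without it, comes to 21.2 kcal/mol. The calculation gives a barrier of 24.2 kcal/mol. Among the card's barriers this one lies at the upper edge of the span that holds eight of ten. The estimate came out 3.0 kcal/mol too low, a miss larger than the card's mean error of 2.0 kcal/mol. At the saddle point, C4-C3 measures 2.16 Å to 2.31 Å in eight of ten of the card's reactions, 2.28 Å by the card's estimate and 2.26 Å in the calculation; O7-C1 measures 2.09 Å to 2.28 Å in eight of ten of the card's reactions, 2.20 Å by the card's estimate and 2.19 Å in the calculation. By how far its bonds have changed, this is an early transition state.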